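Which bonds have to be made and broken in `FC(F)(F)c1cc[c:7]([S@+:2]([CH2-:9])[CH2:5][CH3:8])cc1>>FC(F)(F)c1cc[c:7]([S:2][CH3:9])cc1.[CH2:5]=[CH2:8]`, and what barrier does this step have? As drawn, from left to right, this step is an alpha',beta elimination of a free sulfonium ylide over five centres, the ylide carbon taking the beta hydrogen, giving an alkene and a sulfide. H8-C9 has to form, while H8-C8 and C5-S2 have to break. The reactant is a sulfonium ylide with a stereogenic sulfur. S2 carries the formal positive charge and three carbon groups: the ylide methylene C9, which carries the formal negative charge, an ethyl group and an aryl ring. The ring is bonded to S2 through C7 and has a trifluoromethyl group para to C7. In the ethyl group, the methylene carbon C5 is bonded to S2, and the methyl carbon C8 bears H8 and two further hydrogens. C9 and C8 are linked through S2 and C5. In the products, C8-C5 rises to a double bond in ethene. C9 now bears three hydrogens, the former H8 among them, and S2, formally neutral, bears C9 and C7 in a sulfide. Electronic energies in the gas phase, barriers from the reactant at its lowest located minimum; both levels on geometries from B3LYP-D3(BJ)/def2-SVP. At M06-2X/def2-TZVP this step's barrier is 19.7 kcal/mol, at ωB97M-V/def2-TZVP 20.6 kcal/mol: a move by +0.9 kcal/mol. Computed alike, 62 steps of its class show a median move of +1.0 kcal/mol; between +0.7 kcal/mol and +1.2 kcal/mol fall eight of ten moves: this step lies inside that span. Take what M06-2X/def2-TZVP gives for the barrier of a next step computed alike, add the class's median, and the result estimates the ωB97M-V/def2-TZVP barrier within an allowance of 0.3 kcal/mol: in the class itself that held for eight of ten or more of the steps. By themselves this step's two barriers differ by 0.9 kcal/mol; after the median is added the sum, 20.7 kcal/mol, stands 0.1 kcal/mol away, within the allowance. This step does not belong to the 62 steps counted.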